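`C[CH:2]=[N+:1]=[N-:7].CS(=O)(=O)[C:6]#[N:4]`

How does the barrier of this ring closure change when the group on C2 is varied, and what else changes along with it?

Start with the ring of five atoms in which the bonds change, and take the methyl member as it is drawn: `C[CH:2]=[N+:1]=[N-:7].CS(=O)(=O)[C:6]#[N:4]>>CS(=O)(=O)[C:6]1=[N:4][N:7]=[N:1][C@@H:2]1C`. Walk round that ring by its labels: C2, N1, N7, N4, C6, and back to C2. Three of these atoms come from one molecule, here `C[CH:2]=[N+:1]=[N-:7]`, where they form the chain C2, N1, N7. The other two come from `CS(=O)(=O)[C:6]#[N:4]`, where C6 and N4 share a triple bond and C6 carries the methylsulfonyl group. That partner is the same in all four members.

Now read what the drawing demands. C2-C6 is a new bond, and N7-N4 is a new bond, so the two ends of the chain close onto the two atoms of the triple bond. C2-N1 drops to a single bond. C6-N4 drops to a double bond. N1-N7 is drawn double on both sides. The formal charges on N1 and N7 are gone in the product, `C[C@H]1N=NN=C1S(C)(=O)=O`, which is drawn as a neutral ring of five atoms.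

What differs from member to member? Only the group on C2, and C2 is itself a ring atom and one end of a new bond, so the varied group stands directly on the reacting centre. It stays there in the product, as a substituent on the ring. Look at the four starting molecules in turn. In the methyl member, `C[CH:2]=[N+:1]=[N-:7]`, C2 bears one hydrogen and a methyl carbon. In the hydrogen member, `[CH2:2]=[N+:1]=[N-:7]`, C2 bears two hydrogens. In the methoxycarbonyl member, `COC(=O)[CH:2]=[N+:1]=[N-:7]`, and in the acetyl member, `CC(=O)[CH:2]=[N+:1]=[N-:7]`, C2 bears one hydrogen and a carbon that is double-bonded to oxygen. So the drawings give two groups of two: the methyl and hydrogen members on one side, and on the other the two members with that carbon-oxygen double bond next to C2. The two members of the second group differ one atom further out, where the methoxycarbonyl member has an oxygen with its methyl and the acetyl member a plain methyl. For these two the carbonyl group is s-cis to the reacting C2-N1 double bond at the transition state.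

That leaves three open questions. How high is each barrier? Which other quantities move from member to member along with it? And how far has each new bond come at the transition state?

Take the energies. Energies are given in electronic energy at ωB97M-V/def2-TZVP//B3LYP-D3(BJ)/def2-SVP in the gas phase, unless something else is named, and a barrier is counted from the separated molecules. How high is the climb for each member? In the calculation, in rising order of the barrier in electronic energy above the separated molecules at ωB97M-V/def2-TZVP//B3LYP-D3(BJ)/def2-SVP in the gas phase: the methyl member, 2.1 kcal/mol; the hydrogen member, 4.9 kcal/mol; the methoxycarbonyl member, 11.8 kcal/mol, and the acetyl member, 12.0 kcal/mol, about the same. Across the four members this comes to a range of 9.9 kcal/mol between the lowest and the highest value of the barrier in electronic energy above the separated molecules at ωB97M-V/def2-TZVP//B3LYP-D3(BJ)/def2-SVP in the gas phase in the series. Beside it stands a range of 9.0 kcal/mol between the lowest and the highest value of the barrier in electronic energy above the separated molecules at B3LYP-D3(BJ)/def2-SVP in the gas phase in the series.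

Next look at the whole reaction, from the separate molecules to the finished ring. For the four members, in rising order of the reaction energy in electronic energy between the separate, relaxed molecules of the two sides at ωB97M-V/def2-TZVP//B3LYP-D3(BJ)/def2-SVP in the gas phase: the methyl member, -28.6 kcal/mol; the hydrogen member, -25.5 kcal/mol; the methoxycarbonyl member, -14.2 kcal/mol, and the acetyl member, -13.8 kcal/mol, about the same. Does the reaction energy go along with the barrier here?

Among the four members, in every pair that differs in both, the lower barrier in electronic energy above the separated molecules at ωB97M-V/def2-TZVP//B3LYP-D3(BJ)/def2-SVP in the gas phase goes with the lower reaction energy between the separate, relaxed molecules of the two sides.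

Now we go to the transition states, beginning with the new bond C2-C6, the one that touches the varied position. In the optimised structures, in rising order of the length of C2-C6 at the transition state: the acetyl member, 1.92 Å, and the methoxycarbonyl member, 1.94 Å, about the same; the hydrogen member, 1.98 Å; the methyl member, 2.04 Å. Does the C2-C6 distance go along with the barrier here?

Among the four members, in every pair that differs in both, the lower barrier in electronic energy above the separated molecules at ωB97M-V/def2-TZVP//B3LYP-D3(BJ)/def2-SVP in the gas phase goes with the longer C2-C6 distance at the transition state.

The other new bond is N7-N4, at the far side of the ring from the varied group. The optimised structures have N7-N4 measuring 2.59 Å at the transition state of the methyl member, and next to it N7-N4 measuring 2.62 Å at the transition state of the hydrogen member. The second group of two has N7-N4 measuring 2.45 Å at the transition state of the methoxycarbonyl member, and next to it N7-N4 measuring 2.43 Å at the transition state of the acetyl member. Does the N7-N4 distance go along with the barrier here?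

Among the four members, in every pair that differs in both, the lower barrier in electronic energy above the separated molecules at ωB97M-V/def2-TZVP//B3LYP-D3(BJ)/def2-SVP in the gas phase goes with the longer N7-N4 distance at the transition state; in one further pair the barrier differs though that distance does not.

Next come the bond orders: the bond orders are of Wiberg's kind, in the IAO basis, at B3LYP-D3(BJ)/def2-SVP. Where on the path does the saddle point stand? The transition state is early in all four members. How far have the new bonds come, taken as a pair? On average the two forming bonds stand at 26% of their change in bond order at the transition state of the methyl member, and on average the two forming bonds stand at 28% of their change in bond order at the transition state of the hydrogen member. On average the two forming bonds stand at 33% of their change in bond order at the transition state of the methoxycarbonyl member, and on average the two forming bonds stand at 34% of their change in bond order at the transition state of the acetyl member.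

Which of the two new bonds has come further in each member? At the transition state of the methyl member, N7-N4 is less advanced than C2-C6, and C2-C6 is further along than N7-N4 at the transition state of the hydrogen member. At the transition state of the methoxycarbonyl member, C2-C6 is further along than N7-N4, and at the transition state of the acetyl member, C2-C6 is further along than N7-N4.

How evenly do the bonds change, then? One number per member answers that: the calculation assigns a synchronicity of 0.58 at the transition state of the methyl member, and beside it a synchronicity of 0.57 at the transition state of the hydrogen member. The second group of two has a synchronicity of 0.63 at the transition state of the methoxycarbonyl member, and beside it a synchronicity of 0.62 at the transition state of the acetyl member.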